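The reactant `C#[C:5][CH2:1][NH:7]C(C)=O` is an amide whose nitrogen N7 carries an acetyl group on one side and a methylene carbon, C1, on the other. C1 bears two hydrogens, one of them H1, and is joined to C5, the inner carbon of a terminal alkyne. With its labels the whole step is written `C#[C:5][CH2:1][NH:7]C(C)=O>>[H]/[C-:1]=[NH+:7]/C(C)=O.C#[CH:5]`.

Which bonds must change? C1-C5 breaks and C1-H1 breaks, while C5-H1 forms. The alkyne leaves as `C#[CH:5]`, taking H1 with it. What stays is `[H]/[C-:1]=[NH+:7]/C(C)=O`, in which C1 keeps one hydrogen and N7, and is drawn with a negative formal charge next to a positive one on N7. C1, C5 and H1 make up a three-membered ring at the transition state, and the bond C1-N7 lies outside that ring.

What would one expect from the structures alone? The forecaster reasoned that two strong bonds are given up for one new bond to hydrogen. It reasoned that nothing in an isolated molecule helps the hydrogen across, so the barrier should be like those of simple bond cleavages and carbene-forming eliminations. The forecaster mistook the bond from the saturated carbon to the alkyne, which is in fact stronger than the propargylic C1-H1 bond, for the weakest link and expected it to stretch first. H1 was expected to swing over only afterwards, so that the path would show two stages around one saddle point. The forecaster thought that the remaining fragment is costly in energy, and the transition state should therefore come late.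

Two conventions are needed for following the path. For the energies, energies are given in electronic energy at B3LYP-D3(BJ)/def2-SVP in the gas phase, unless something else is named, and a barrier is counted from the minimum at the reactant end of the path. For the bonds, by bond order is meant the Wiberg bond order in the IAO basis, by charge the IAO charge.

Where do the three atoms of the ring stand at the start of the stretch? In the calculation, at 1% of the stretch of the path in which the bonds change the electronic energy at B3LYP-D3(BJ)/def2-SVP in the gas phase is 39.1 kcal/mol above the minimum at the reactant end of the path, with C5-H1 at 2.39 Å (bond order 0.00), C1-H1 at 1.10 Å (0.94), C1-C5 at 1.95 Å (0.85).

How high is the top? The path passes over a barrier of 89.8 kcal/mol in electronic energy above the minimum at the reactant end of the path at B3LYP-D3(BJ)/def2-SVP in the gas phase. On the same geometries the second method yields a barrier of 92.1 kcal/mol in electronic energy above the minimum at the reactant end of the path at ωB97M-V/def2-TZVP//B3LYP-D3(BJ)/def2-SVP in the gas phase. As to the height, the blind forecast of 78.0 kcal/mol for the barrier in electronic energy above the minimum at the reactant end of the path at B3LYP-D3(BJ)/def2-SVP in the gas phase lies 11.8 kcal/mol under the calculated value.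

Where on the path does the top lie? The computed profile answers that the transition state lies at 62% of the stretch of the path in which the bonds change. Concerning its position, the blind forecast that the transition state would be late does not hold: judged by how far the bond changes have come, the transition state is central.

What is there to look at beyond the top? The place of H1 between its two carbons is the thing to watch, along with the distance from C1 to C5: at 74% of the stretch of the path in which the bonds change the electronic energy at B3LYP-D3(BJ)/def2-SVP in the gas phase is 84.8 kcal/mol above the minimum at the reactant end of the path, with C5-H1 at 1.13 Å (bond order 0.71), C1-H1 at 1.52 Å (0.22), C1-C5 at 2.36 Å (0.21).

Do the bonds change one by one? C1-C5 reaches half of its change at 51% of the stretch of the path in which the bonds change, and C1-H1 reaches half of its change at 64% of that stretch. At the saddle point itself, at the transition state, C1-H1 is less advanced than C1-C5. On the sequence of these two bonds, the blind forecast that C1-C5 would change before C1-H1 along the path has the numbers leaning its way: they put C1-C5 ahead, though not by enough on every measure for a firm call.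

How many stages does the path have? The forecast that the path would run in two stages does not hold: the path has a single stage.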